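Let us begin with what the forecaster had in front of it: the drawn structures, the list of bonds that change, the level and the medium by name, and the question. It had no energy, no distance and no orbital from the calculation. We put the same drawing on the board: `Clc1ccc([C:6]#[N+:9][S-:4])cc1.CC(=O)[C:8]#[CH:5]>>CC(=O)[c:8]1[c:6](-c2ccc(Cl)cc2)[n:9][s:4][cH:5]1`.

As drawn, from left to right, this step is a 1,3-dipolar cycloaddition of a nitrile sulfide to an alkyne.

Partner A is `[S-:4][N+:9]#[C:6]c1ccc(Cl)cc1`, which bears S4, C6 and N9, and partner B is `[CH:5]#[C:8]C(C)=O`, which bears C5 and C8.

Read the drawing atom by atom. In the first molecule S4 carries the formal negative charge and N9 the formal positive one, N9 is triply bonded to C6, and C6 bears a chlorophenyl ring. In the second molecule C5 and C8 share a triple bond, C5 bears a hydrogen and C8 bears the acetyl group. Two new bonds form, C6-C8 and S4-C5. S4 and N9 stay bonded, and each substituent stays on its carbon. The product as drawn holds a five-membered ring.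

Now we walk through the forecaster's reasoning, and we take the height first. The forecaster reasoned that a nitrile sulfide would be a reactive and short-lived dipole and that the acetyl group would activate the alkyne. It reasoned that the electronic part of the barrier should be kept down on that account. The forecaster thought that bringing two molecules into one would cost free energy on top, and it reasoned that the two parts would add to a single figure for the barrier.

Let us take the two forming bonds next. The forecaster pictured sulfur as a large atom with a long final bond to carbon. It concluded that both forming distances should stay long at the transition state, and it reasoned that each bond should get a distance of its own.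

That leaves the look of the transition state. The forecaster expected a strongly exergonic step with long forming bonds at the saddle point. It concluded that the transition state should lie early on the path from reactants to product.

From here on we stay with the calculation: the level is ωB97M-V/def2-TZVP//B3LYP-D3(BJ)/def2-SVP in the gas phase and the energies are given in free energy (low modes after Grimme, 1 atm), unless something else is named; a barrier is counted from the separated molecules.

How high is the climb for these two molecules? We keep the geometries and change the method: with the saddle point and the minima on both sides kept as optimised at B3LYP-D3(BJ)/def2-SVP, the barrier in free energy (low modes after Grimme, 1 atm) above the separated molecules in the gas phase comes to 14.5 kcal/mol at B3LYP-D3(BJ)/def2-SVP, 16.6 kcal/mol at B3LYP-D3(BJ)/def2-TZVP, 18.9 kcal/mol at M06-2X/6-31G(d), 18.2 kcal/mol at ωB97X-D/def2-SVP and 18.1 kcal/mol at ωB97M-V/def2-TZVP. The blind forecast of 23.0 kcal/mol for the barrier in free energy (low modes after Grimme, 1 atm) above the separated molecules at ωB97M-V/def2-TZVP//B3LYP-D3(BJ)/def2-SVP in the gas phase was 4.9 kcal/mol too high.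

Between the two ends of the step the calculation places a -69.3 kcal/mol reaction energy in free energy (low modes after Grimme, 1 atm) between the separate, relaxed molecules of the two sides at ωB97M-V/def2-TZVP//B3LYP-D3(BJ)/def2-SVP in the gas phase.

Where do the reacting atoms stand at the saddle point? For the carbon-carbon contact the path ends with C6-C8 measuring 1.45 Å at the product end of the path, and the optimised saddle point has C6-C8 measuring 2.46 Å at the transition state. The forecast of 2.45 Å for C6-C8 was 0.01 Å too short, which counts as a hit.

The sulfur-carbon contact finishes with S4-C5 measuring 1.71 Å at the product end of the path, and the same saddle point has S4-C5 measuring 2.49 Å at the transition state. The forecast of 2.35 Å for S4-C5 was 0.14 Å too short, which counts as a hit.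

A length is one view of a bond, and we want a second one: the charges are IAO charges and the bond orders are of Wiberg's kind, in the IAO basis, at B3LYP-D3(BJ)/def2-SVP. The saddle point carries C6-C8 with a bond order of 0.18 at the transition state and S4-C5 with a bond order of 0.33. The two triple bonds of the drawing stand there with C6-N9 with a bond order of 2.20 and C8-C5 with a bond order of 2.52.

Next we look at the atoms that meet. The sulfur end shows a charge of -0.10 e on S4 at the reactant end of the path and a charge of 0.09 e on S4 at the transition state. The alkyne carbon that meets it shows a charge of -0.15 e on C5 at the reactant end of the path and a charge of -0.19 e on C5 at the transition state.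

We can also write the frontier orbitals of the two molecules on the board: the gap from the HOMO of partner A to the LUMO of partner B at B3LYP-D3(BJ)/def2-SVP, 4.0 eV, is smaller than the gap from the HOMO of partner B to the LUMO of partner A at B3LYP-D3(BJ)/def2-SVP, 5.3 eV.

What remains is the look of the transition state. The path has a single stage. C6-C8 has made 15% of its change in bond order at the transition state, and S4-C5 has made 26% of its change in bond order. On average the two forming bonds stand at 20% of their change in bond order. The blind forecast that the transition state would be early holds: this is an early transition state.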